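How far along its path does the saddle point of this step lie, and where does it stand among steps of its kind?

Let us begin at the reactant end of the path, where no bond has started to change. The reaction as drawn is `O=C1C=C(Br)C(=O)[CH:3]=[CH:7]1.FC(F)(F)[C:4](=[O:2])[O:6][OH:8]>>O=C1C=C(Br)C(=O)[C@@H:3]2[C@H:7]1[O:8]2.FC(F)(F)[C:4]([OH:2])=[O:6]`. The step drawn here, read from left to right, is an epoxidation of an alkene by a peracid (the Prilezhaev reaction).

Take the left-hand side one molecule at a time. The first molecule is a six-membered ring of carbon atoms with two ketone carbonyl groups, separated on each side by two ring carbons. Those two pairs of ring carbons are the two carbon-carbon double bonds of the ring. One of these double bonds is C7-C3, and this is the one that reacts. C3 and C7 each carry one hydrogen and no other substituent, and each is joined directly to a carbonyl carbon of the ring. The other double bond carries a bromine atom on one of its carbons. That brominated carbon is joined to the carbonyl carbon next to C3, whereas the carbonyl carbon next to C7 has a ring carbon bearing hydrogen as its other neighbour.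

The second molecule is the peracid. C4 carries a trifluoromethyl group, is double-bonded to O2 and single-bonded to O6. O6 is joined to O8, and O8 carries H8.

Now for the changes. O8 is the oxygen that passes to the ring: C7-O8 forms, C3-O8 forms, and C7-C3 drops to a single bond. The product on the right keeps its six-membered ring and has a three-membered ring of two carbons and one oxygen fused to it. The bromine-bearing double bond and both carbonyl groups stand as they did. On the peracid side, O8-O6 breaks and O8-H8 breaks, while H8-O2 forms, which carries H8 across to O2. At C4, O6-C4 rises to a double bond and C4-O2 drops to a single bond, with the trifluoromethyl group still in place, and the second product is trifluoroacetic acid. Three bonds form and two break as drawn, and three others change their order, all in the same step.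

A bond's progress is the share made of its change in Wiberg bond order from end to end of the path; the energies, electronic, in the gas phase, at B3LYP-D3(BJ)/def2-SVP, count from the complex of the two partners. The step has a barrier of 23.0 kcal/mol and a reaction energy of -49.7 kcal/mol. The saddle point has C7-O8 at 1.97 Å (bond order 0.36), C3-O8 at 2.05 Å (bond order 0.32), H8-O2 at 1.59 Å (bond order 0.17), O8-H8 at 1.02 Å (bond order 0.69) and O8-O6 at 1.86 Å (bond order 0.49). There the several forming and breaking bonds have come 31% of their way on the mean; in its class, 120 steps computed alike, the median is 28% and eight of ten lie between 23% and 32%: this step lies at the upper edge of that span, within a point of its end. Cut in two at their median reaction energy, -52.6 kcal/mol, these steps part so: the more downhill half has its saddle points at a median of 27%, the other half at 29%: in this class the bonds have come less far at the saddle points of the more downhill steps; this step is of the less downhill half. Its class beside two others computed alike, in the order of their median reaction energies; each gives that median and the median of how far the bonds have come at the saddle points: this step's own class, 120 steps: -52.6 kcal/mol, 28%; 43 steps of the kind a 4 pi electrocyclic ring closure of a pentadienyl cation: -19.5 kcal/mol, 29%; 508 steps of the kind a [1,5]-sigmatropic hydrogen shift: -3.4 kcal/mol, 49%. Within 5 points of the median of this step's class: there lie eight of ten or more of its steps, and so much a next step of the class has to allow for; less far the more downhill that next step is.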